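`CC(=O)O/[CH:8]=[CH:4]/[CH:5]=[CH2:3].N#C[CH:7]=[CH2:9]>>CC(=O)O[C@@H:8]1[CH:4]=[CH:5][CH2:3][CH2:9][C@H:7]1C#N`

`CC(=O)O/[CH:8]=[CH:4]/[CH:5]=[CH2:3].COC(=O)[CH:7]=[CH2:9]>>COC(=O)[C@H:7]1[C@H:8](OC(C)=O)[CH:4]=[CH:5][CH2:3][CH2:9]1`

As drawn, from left to right, either reaction is a Diels-Alder reaction.

Same in both the cyano member and the methoxycarbonyl member: the diene, and what happens to its atoms. It's an open four-carbon chain running C3, C5, C4, C8, with double bonds between C3 and C5 and between C4 and C8, and an acetate group tied through its oxygen to C8. C3 is a bare methylene end. The partner is a two-carbon alkene: C9 is a methylene end, and C7 carries one hydrogen plus the varied group. That partner is acrylonitrile in the cyano member and methyl acrylate in the methoxycarbonyl member. In both, C3-C9 forms and C8-C7 forms; no bond breaks outright. C3-C5, C4-C8 and C9-C7 each drops to a single bond, and C5-C4 rises to a double bond. The one change is the group on C7. In the cyano member it's a carbon triple-bonded to nitrogen; in the methoxycarbonyl member it's an ester carbon with a carbonyl oxygen and a methoxy oxygen. Either way, the group sits directly on an atom that gains a bond. Each product is a cyclohexene, a ring of six carbons with its double bond between C5 and C4, the acetate on C8 and the varied group on the neighbouring ring atom C7.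

At 1.0 kcal/mol or less a gap counts as too close to call; the two barriers have the same kind of zero: the separated molecules; the energies at both levels rest on the geometries optimised at B3LYP-D3(BJ)/def2-SVP; all barriers here are electronic energies in the gas phase.

For the cyano member the barrier at B3LYP-D3(BJ)/def2-SVP is 12.8 kcal/mol, for the methoxycarbonyl member it is 6.2 kcal/mol; the gap is 6.6 kcal/mol, and the lower barrier is the methoxycarbonyl member's.

The cyano member comes to a barrier of 19.6 kcal/mol at ωB97M-V/def2-TZVP, the methoxycarbonyl member to one of 14.3 kcal/mol: the two lie 5.3 kcal/mol apart, and the methoxycarbonyl member has the lower barrier.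

Set against B3LYP-D3(BJ)/def2-SVP, ωB97M-V/def2-TZVP moves the cyano member's barrier by +6.8 kcal/mol and the methoxycarbonyl member's by +8.1 kcal/mol: the gap (the methoxycarbonyl member's barrier less the cyano member's) goes from -6.6 kcal/mol to -5.3 kcal/mol and so moves by 1.3 kcal/mol.

Among 3,504 counted pairs that 3,747 reactions of the class form, the sizes of the moves have these medians: 6.8 kcal/mol for a barrier, 0.4 kcal/mol for a gap; for eight of ten gaps the move is 0.8 kcal/mol or less; counted over the 2,050 pairs whose gap is called at B3LYP-D3(BJ)/def2-SVP: the same order at ωB97M-V/def2-TZVP in 1,708, the other order in 3, too close to call in 339; the count takes in this pair too.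

With a further pair of the class in view, what the gap is at B3LYP-D3(BJ)/def2-SVP serves as the estimate at ωB97M-V/def2-TZVP, and eight of ten stay within 0.8 kcal/mol of that; the barriers themselves move at least twice as far: 6.8 kcal/mol in the median against 0.4 kcal/mol; none of these numbers says how accurate either level is.

Worked on this pair: a move of 1.3 kcal/mol, beyond the allowance of 0.8 kcal/mol; the pair's order holds: the methoxycarbonyl member has the lower barrier at B3LYP-D3(BJ)/def2-SVP and at ωB97M-V/def2-TZVP.

How often such an estimate holds was counted on some computed cases of the class; for further cases it may hold less often.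

The members are compared by their exo transition states, and the endo ones are left out.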